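Notes to self, reacting atoms in `c1csc([CH:10]=[CH2:9])c1.Clc1ccc([C:8](=[O:3])[O:5][OH:2])cc1>>c1csc([C@H:10]2[CH2:9][O:2]2)c1.Clc1ccc([C:8]([OH:3])=[O:5])cc1`: C10 carries one hydrogen and the thiophene ring, C9 is the methylene end of the vinyl group, and O2 sits between H2 and O5 in the peroxy acid group.

The step drawn here, read from left to right, is an epoxidation of an alkene by a peracid (the Prilezhaev reaction).

On the left, the alkene `[CH2:9]=[CH:10]c1cccs1` has its vinyl group on a ring carbon right next to sulfur, with C9 and C10 joined by a double bond. Its partner, the peracid `[O:3]=[C:8]([O:5][OH:2])c1ccc(Cl)cc1`, has a benzene ring with chlorine para to C8. C8 is the carbonyl carbon, with O3 as its doubly bonded oxygen and O5 as its singly bonded one, and O5 leads on to O2 and H2.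

On the right, the epoxide `c1csc([C@H:10]2[CH2:9][O:2]2)c1` has a three-membered ring of one oxygen and two carbons. Its ring atoms are O2, C9 and C10, and C10 is drawn as a stereocentre bearing the thiophene ring. The other product, the carboxylic acid `[O:5]=[C:8]([OH:3])c1ccc(Cl)cc1`, keeps C8 on the chlorinated ring.

Three bonds are new: C9-O2, C10-O2 and H2-O3. Two are gone: O2-H2 and O2-O5. O2 passes from O5 to the two alkene carbons, and H2 passes from O2 to O3. C9-C10 drops to a single bond. In the acid, C8-O3 drops to a single bond and O5-C8 rises to a double bond, with O3 now the hydroxyl oxygen.

By reaction energy is meant the difference between the separate, relaxed molecules of the two sides; electronic energies in the gas phase are used throughout; the two levels differ in how the energy is computed, not in the structures: the geometries are those of B3LYP-D3(BJ)/def2-SVP.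

This step's reaction energy is -50.9 kcal/mol at M06-2X/def2-TZVP and -47.9 kcal/mol at ωB97M-V/def2-TZVP, a shift of +3.0 kcal/mol.

Among the 503 steps counted for this class, the same change of level shifts the reaction energy by +3.1 kcal/mol in the median, by +2.5 kcal/mol to +3.8 kcal/mol in eight of ten; this step, one of those counted, lies inside that span.

For a further step in this class, its reaction energy at M06-2X/def2-TZVP plus 3.1 kcal/mol stands for the one at ωB97M-V/def2-TZVP, give or take 0.7 kcal/mol, as far as that span reaches from the median; that margin is on the change of level alone.

For this step the rule yields -50.9 kcal/mol plus 3.1 kcal/mol, that is -47.8 kcal/mol; the calculation at ωB97M-V/def2-TZVP has -47.9 kcal/mol, 0.1 kcal/mol away, inside the margin.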